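At the reactant end of the path, every bond is still as drawn on the left of the reaction `c1coc([CH2:5][OH:6])n1.CC(C)[CH:8]=[O:3]>>c1coc([CH:5]=[O:6])n1.CC(C)[CH2:8][OH:3]`. Two molecules stand there. The alcohol `[OH:6][CH2:5]c1ncco1` carries a hydroxymethyl group on a five-membered ring that holds one oxygen and one nitrogen, and that group hangs on the ring carbon between those two heteroatoms. The aldehyde `CC(C)[CH:8]=[O:3]` has its carbonyl carbon joined to a carbon bearing two methyl groups. In the labels, C5 is the carbon of the hydroxymethyl group; it holds O6 and H5, and O6 holds H6. C8 is the carbonyl carbon of the aldehyde, double-bonded to O3. On the right stand the aldehyde `O=Cc1ncco1` and the alcohol `CC(C)CO`: the ring has kept its atoms, and the two carbon skeletons are unchanged.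

The step drawn here, read from left to right, is an uncatalysed transfer of two hydrogens from an alcohol to a carbonyl group.

Reading across the arrow, H5 moves from C5 to C8 and H6 moves from O6 to O3. H5-C5 and O6-H6 break; H5-C8 and H6-O3 form. As drawn, C5-O6 rises to a double bond and C8-O3 drops to a single bond. The drawing names the bonds; the height of the path and the timing of the four changes are open, and they call for energies and bond orders at chosen points along the way.

Here the level is B3LYP-D3(BJ)/def2-SVP in the gas phase, energies are told in electronic energy and a barrier is measured from the complex of the two partners, save where something else is named. Throughout, the bond orders are of Wiberg's kind, in the IAO basis.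

Where does the transition state lie? The transition state is reached at 45% of the stretch of the path in which the bonds change. There the hydrogens to look at are H5 and H6. Once 45% of the stretch of the path in which the bonds change lies behind, the electronic energy at B3LYP-D3(BJ)/def2-SVP in the gas phase has come to 32.5 kcal/mol above the complex of the two partners; H5-C8 measures 1.34 Å (bond order 0.46), H6-O3 measures 1.20 Å (0.43), H5-C5 measures 1.36 Å (0.45), O6-H6 measures 1.19 Å (0.44).

How high does the path climb? The calculation gives a barrier of 32.5 kcal/mol at B3LYP-D3(BJ)/def2-SVP in the gas phase, in electronic energy, above the complex of the two partners, and beside it stands a barrier of 37.9 kcal/mol at ωB97M-V/def2-TZVP//B3LYP-D3(BJ)/def2-SVP in the gas phase, in electronic energy, above the complex of the two partners.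

How far along are the four changing bonds at that point, each against the others? H5-C8, H6-O3, H5-C5 and O6-H6 are about equally far along at the transition state. On the scale of the whole set of changes, how far has the transition state come? Judged by how far the bond changes have come at the transition state, 49% on average (under 40% early, over 60% late), the transition state is central; the per cent of the stretch says where it lies on the way, which is another measure.

And the two bonds that break, H5-C5 and O6-H6: do they change one after the other, or together? Along the path H5-C5 and O6-H6 change together. The path has a single stage.

Then the bonds to read are H5-C8 and H6-O3, the two that form, and H5-C5 and O6-H6. Once 77% of the stretch of the path in which the bonds change lies behind, the electronic energy at B3LYP-D3(BJ)/def2-SVP in the gas phase has come to 18.1 kcal/mol above the complex of the two partners; H5-C8 measures 1.11 Å (bond order 0.84), H6-O3 measures 0.98 Å (0.73), H5-C5 measures 1.75 Å (0.09), O6-H6 measures 1.54 Å (0.14). From the point at 77% of that stretch the energy has 13.8 kcal/mol yet to fall to the minimum at the product end of the path. In the calculation, the step as a whole carries a reaction energy of 4.3 kcal/mol at B3LYP-D3(BJ)/def2-SVP in the gas phase, in electronic energy, between the minima at the two ends of the path.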